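`COC[C@H:3](C)[C:6](=O)[N:7]=[N+:1]=[N-:4]>>COC[C@H:3](C)[N:7]=[C:6]=O.[N:1]#[N:4]`

`CC(C)(C)O[C@@H:3](C)[C:6](=O)[N:7]=[N+:1]=[N-:4]>>CC(C)(C)O[C@@H:3](C)[N:7]=[C:6]=O.[N:1]#[N:4]`

The two reactions shown share their class: either one, taken from left to right as drawn, is a Curtius rearrangement.

The methoxymethyl member and the tert-butoxy member share one reacting core, the five atoms C3, C6, N7, N1 and N4. On the left-hand side of each stands a single acyl azide: C3 is bonded to the carbonyl carbon C6, and C6 carries the azide chain N7, N1, N4. On the right-hand side of each stand two molecules, an isocyanate and dinitrogen. In the isocyanate, N7 is bonded to C3, and C6 stands between N7 and the oxygen; the dinitrogen consists of N1 and N4. The new bond is C3-N7, which forms. C3-C6 breaks, and N7-N1 breaks. C6-N7, single on the left-hand side, rises to a double bond, and N1-N4, double on the left-hand side, rises to a triple bond. The one group that is changed stands on C3, an atom whose bonds change, on both sides of each reaction. In the methoxymethyl member it is a methoxymethyl group, joined to C3 through its methylene carbon, with the ether oxygen one atom away from C3. In the tert-butoxy member it is a tert-butoxy group, joined to C3 directly through its oxygen.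

One definition serves both members: right-hand side less left-hand side, taken between the separate, relaxed molecules of the two sides; lower means further towards the negative; at 1.0 kcal/mol or less apart, two reaction energies are too close to call; the level B3LYP-D3(BJ)/def2-SVP and the gas phase are common to the four reaction energies; neither kind of energy has structures of its own: structures and harmonic frequencies are those of B3LYP-D3(BJ)/def2-SVP; free energy is meant at 298.15 K, with each molecule as an ideal gas at 1 atm; both reactions split one molecule into two; the entropy gained with the new free motion enters only the free energy, with a minus sign.

The methoxymethyl member has a reaction energy of -46.1 kcal/mol in electronic energy, the tert-butoxy member one of -49.5 kcal/mol: a difference of 3.4 kcal/mol, and the tert-butoxy member lies lower.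

Taken in free energy, the reaction energy is -58.1 kcal/mol in the methoxymethyl member's case and -61.9 kcal/mol in the tert-butoxy member's, so that the tert-butoxy member lies 3.8 kcal/mol lower.

The difference, the tert-butoxy member's reaction energy less the methoxymethyl member's, is what a formal exchange would cost or give: the tert-butoxy member's reaction forwards together with the methoxymethyl member's backwards.

On going from electronic energy to free energy the reaction energy of the methoxymethyl member shifts by -12.0 kcal/mol, the one of the tert-butoxy member by -12.4 kcal/mol; the difference was -3.4 kcal/mol and becomes -3.8 kcal/mol: a change of 0.4 kcal/mol.

The count for this class covers 297 pairs built from 203 reactions: by size, reaction energies shift by 12.7 kcal/mol in the median and differences change by 0.4 kcal/mol; eight in ten differences change by no more than 0.8 kcal/mol; a lower member can be named in electronic energy in 148 pairs: in free energy the same member is lower in 126, the other in none, and the call is too close in 22; this pair is part of that count.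

In the case of one more pair from this class, no correction is applied: the difference in electronic energy is taken over in free energy, and eight times out of ten that misses by 0.8 kcal/mol or less; the lower member stays the lower in 126 of 148 pairs that can be ranked; for a single reaction energy the median shift is 12.7 kcal/mol, two times the difference's 0.4 kcal/mol or more; the counts compare one setting with the other and give no verdict on the harmonic treatment.

Held against that rule, this pair's difference changes by 0.4 kcal/mol, within the rule's 0.8 kcal/mol; in electronic energy as in free energy, the lower reaction energy belongs to the tert-butoxy member.

How often such an estimate holds was counted on some computed cases of the class; for further cases it may hold less often.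

With the geometries unchanged, a better level, ωB97M-V/def2-TZVP, gives electronic reaction energies of -55.1 kcal/mol for the methoxymethyl member and -59.0 kcal/mol for the tert-butoxy member.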